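I start where the forecaster started. It saw the structures, the bonds that change, the level and the medium. It saw no number of the calculation. So I lay out the same view. The step as drawn: `C[Si](C)(C)O[C:1]1=[C:9](C)[CH2:5]O[CH2:8]1>>C[Si](C)(C)O[c:1]1[c:9](C)[cH:5]o[cH:8]1.[H][H]`.

As drawn, from left to right, this step is a loss of dihydrogen from a five-membered ring (a 1,4-elimination across the ring).

I read the drawing before anything else. The reactant ring has five members, four carbons and one oxygen. C5 and C8 flank that oxygen. C5 holds H5 and C8 holds H8. C1 and C9 share the ring double bond. C1 carries the trimethylsilyloxy group and C9 carries a methyl group. Three bonds are on my list. H8-H5 forms. H8-C8 breaks. C5-H5 breaks. The product ring is a furan, and the other product is dihydrogen.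

Now the forecaster's reasoning, in short. The forecaster pictured both hydrogens leaving in one transition state. The forecaster reasoned that two strong carbon-hydrogen bonds would have to break. It reasoned that only one hydrogen-hydrogen bond and the gain of the new ring would pay for them. The forecaster thought the two hydrogens would have to be pushed into each other across the ring. The forecaster judged that the ring oxygen would help slightly. It argued that the silyloxy and methyl groups would shift the barrier only a little. The forecaster concluded with a single figure for the barrier.

The geometry came next. It expected the transition state to be roughly symmetric in the two breaking bonds. It expected the hydrogen-hydrogen bond to be close to its final length by then. It reasoned that partly broken carbon-hydrogen bonds beside a largely formed hydrogen-hydrogen bond would make a central transition state.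

I go to the calculation now, one item at a time. I begin with the bonds that must break. The optimised reactant has H8-C8 measuring 1.11 Å at the reactant end of the path and C5-H5 measuring 1.11 Å.

Now the saddle point, and one bond at a time. The carbon that gives up H8 shows H8-C8 measuring 1.52 Å at the transition state. The forecast of 1.45 Å for H8-C8 came out 0.07 Å too short, which counts as a hit.

What about the other carbon? Its structure has C5-H5 measuring 1.52 Å. H8-C8 at the transition state, 1.52 Å, and C5-H5, 1.52 Å, are about the same.

That leaves the pair of hydrogens. The saddle point has H8-H5 measuring 1.06 Å at the transition state. The forecast of 0.98 Å for H8-H5 came out 0.08 Å too short, which counts as a hit. The path closes with H8-H5 measuring 0.76 Å at the product end of the path.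

The distances are done. I turn to the energy. For everything that follows, what follows is free energy (harmonic, 1 M) at ωB97M-V/def2-TZVP on geometries from B3LYP-D3(BJ)/def2-SVP in the gas phase wherever nothing else is named, with each barrier counted from the minimum at the reactant end of the path.

How high is the climb? I ask several methods in turn and keep the structures fixed. Keeping the structures of the saddle point and of the minima on both sides as B3LYP-D3(BJ)/def2-SVP gave them, the barrier in free energy (harmonic, 1 M) above the minimum at the reactant end of the path in the gas phase is 48.1 kcal/mol at B3LYP-D3(BJ)/def2-SVP, 51.3 kcal/mol at B3LYP-D3(BJ)/6-31G(d), 53.2 kcal/mol at M06-2X/def2-TZVP, 47.3 kcal/mol at PBE0-D3(BJ)/def2-SVP and 51.3 kcal/mol at ωB97M-V/def2-TZVP. The blind forecast of 45.0 kcal/mol for the barrier in free energy (harmonic, 1 M) above the minimum at the reactant end of the path at ωB97M-V/def2-TZVP//B3LYP-D3(BJ)/def2-SVP in the gas phase came out 6.3 kcal/mol too low.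

Where does the path end? The step as a whole carries a reaction energy in free energy (harmonic, 1 M) between the minima at the two ends of the path at ωB97M-V/def2-TZVP//B3LYP-D3(BJ)/def2-SVP in the gas phase that comes to 7.8 kcal/mol.

Does a continuum medium touch the barrier? I try the polar medium. Going from the gas phase to the SMD (solvation model based on density) continuum model of acetonitrile at B3LYP-D3(BJ)/def2-SVP, in electronic energy, moves the barrier, counted from the reactant at its lowest located minimum, by 0.1 kcal/mol, which counts as about the same. I try the nonpolar one. Going from the gas phase to the SMD (solvation model based on density) continuum model of toluene at B3LYP-D3(BJ)/def2-SVP, in electronic energy, moves the barrier, counted from the reactant at its lowest located minimum, by 0.2 kcal/mol, which counts as about the same.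

Now the look of the path. The path has a single stage. Along the path H8-C8 and C5-H5 change together. Along the path H8-C8 and H8-H5 change together.

I need a measure that goes beyond distance. Bond orders are Wiberg bond orders in the IAO basis and charges are IAO charges, at B3LYP-D3(BJ)/def2-SVP. At the saddle point the three reacting bonds show H8-H5 with a bond order of 0.43 at the transition state, H8-C8 with a bond order of 0.45 and C5-H5 with a bond order of 0.46. Now the ring around them. It carries C8-C1 with a bond order of 1.20, C9-C5 with a bond order of 1.23 and C1-C9 with a bond order of 1.49.

What do the two departing hydrogens carry? The calculation places 0.12 e on H8 at the reactant end of the path, and then 0.00 e on H8 at the transition state. On the other one it places 0.11 e on H5 at the reactant end of the path, and then -0.02 e on H5 at the transition state.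

One question remains: how far has each bond come? H8-H5 has made 43% of its change in bond order. That bond is less fully formed, and further from its final length, than the forecaster expected. For the two bonds to carbon, H8-C8 has made 51% of its change in bond order, and C5-H5 has made 51% of its change in bond order. H8-C8 and C5-H5 are about equally far along at the transition state. I take the mean of the three. The three forming and breaking bonds have made 48% of their change in bond order on average at the transition state. The blind forecast that the transition state would be central holds: this is a central transition state.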